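On the board we have `C(CCC(O)=O)(=O)[C:9](NC(=O)CC(F)(F)F)=[CH2:1].C[C:4](C)C>>C[C:4]([CH2:1][C:9](C(CCC(O)=O)=O)NC(=O)CC(F)(F)F)(C)C`. Let us read the groups around the reacting atoms. C9 carries a ketone carbonyl, whose chain ends in a carboxylic acid, and an amide nitrogen, whose acyl group ends in a trifluoromethyl group. C1 is a bare methylene carbon, and C4, the radical centre, carries three methyl groups. One bond forms, C1-C4, and C1-C9 becomes single, which leaves the unpaired electron on C9 in the product. In kind, the step is an attack of a carbon radical at the unsubstituted end of an alkene that bears a carbonyl group.

The forecaster reasoned that the ketone lowers the acceptor orbital of the alkene. It reasoned that charge transfer from the radical to the alkene would stabilise the transition state. The forecaster judged the step clearly exothermic and expected an early transition state with a long forming bond. It expected the electronic part of the barrier to be low. The forecaster thought that lost low-frequency motions in the floppy pair of partners would add to that.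

Now we turn to the bond lengths. The substrate shows C1-C9 measuring 1.33 Å at the path's reactant end. The saddle point shows C1-C4 of length 2.46 Å in the transition structure and C1-C9 at 1.35 Å in the transition structure. For the forming bond, the guess of 2.35 Å for C1-C4 lay 0.11 Å too short. On the product side we find C1-C4 of length 1.56 Å at the path's product end and C1-C9 at 1.49 Å at the product end of the path.

What is the barrier? Energies and structures come from a neural network potential named OrbMol v2. The measure is gas-phase free energy (298 K, 1 atm, low modes treated after Grimme), from the complex of the two partners. For this step we have a barrier of 3.2 kcal/mol. The blind forecast of 7.0 kcal/mol for the barrier lay 3.8 kcal/mol too high. And where does the step land? We write down a reaction energy of -27.9 kcal/mol between the two end minima. Only one starting arrangement and conformer of the partners was followed. The potential imitates ωB97M-V with def2-TZVPD.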